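The forecaster thought the pairing electronically poor. I write the step down: `O=S(=O)(c1ccccc1)/[CH:6]=[CH:2]/[CH:7]=[CH2:8].FC[CH:9]=[O:4]>>O=S(=O)(c1ccccc1)[C@H:6]1[CH:2]=[CH:7][CH2:8][C@@H:9](CF)[O:4]1`. As drawn, from left to right, this step is a hetero-Diels-Alder reaction of a diene with a heterodienophile. Partner A is `[CH2:8]=[CH:7]/[CH:2]=[CH:6]/S(=O)(=O)c1ccccc1`, which bears C2, C6, C7 and C8, and partner B is `[O:4]=[CH:9]CF`, which bears O4 and C9.

I read the drawing atom by atom. C8 is the methylene end of partner A. C6 is the other end, and it carries the sulfonyl group. C9 is the carbonyl carbon of partner B, and O4 is its oxygen. Two bonds form: C8-C9 and C6-O4. The product ring has six atoms. C7-C2 rises to a double bond. C8-C7 drops to a single bond. C2-C6 drops to a single bond. C9-O4 drops to a single bond. I commit to that reading and go back to the forecaster's reasoning.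

The forecaster reasoned that the sulfonyl group drained electron density from the diene. It reasoned that the fluoromethyl group did the same to the aldehyde. The forecaster concluded that neither partner would be a good donor toward the other. It thought a carbonyl group a reluctant dienophile. The forecaster inferred its barrier from that poor match.

Then the two new bonds. The forecaster expected C8-C9 to be the more advanced of the two. It reasoned that carbon-carbon bond formation at an electrophilic carbonyl carbon would run ahead. The forecaster expected C6-O4 to stay considerably longer. It argued that the oxygen lone pair would meet a carbon with weak affinity for it. The forecaster judged the aldehyde oxygen a weak nucleophile. It concluded that the transition state would sit centrally between reactants and product.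

Now I turn to the calculation, and I fix the setting. The setting, unless another is named: enthalpy, ωB97M-V/def2-TZVP//B3LYP-D3(BJ)/def2-SVP, the gas phase, with a barrier measured from the separated molecules.

I start with the whole step. Across it the calculation gives a reaction energy that comes to -25.6 kcal/mol between the separate, relaxed molecules of the two sides, in enthalpy at ωB97M-V/def2-TZVP//B3LYP-D3(BJ)/def2-SVP in the gas phase.

What does each partner pay to reach the saddle point? The 25.4 kcal/mol of electronic energy to distort partner A, the 15.5 kcal/mol of electronic energy to distort partner B and the electronic interaction energy of -24.4 kcal/mol between them add up to the barrier of 16.5 kcal/mol in electronic energy above the separated molecules at B3LYP-D3(BJ)/def2-SVP in the gas phase.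

Now the height itself. One set of structures, the saddle point and the minima on both sides as optimised at B3LYP-D3(BJ)/def2-SVP, gives a barrier in enthalpy above the separated molecules in the gas phase of 17.8 kcal/mol at B3LYP-D3(BJ)/def2-SVP, 20.8 kcal/mol at PBE0-D3(BJ)/def2-TZVP, 24.8 kcal/mol at ωB97X-D/6-311+G(d,p), 27.1 kcal/mol at ωB97X-D/def2-TZVP and 25.3 kcal/mol at ωB97M-V/def2-TZVP. The blind forecast of 30.0 kcal/mol for the barrier in enthalpy above the separated molecules at ωB97M-V/def2-TZVP//B3LYP-D3(BJ)/def2-SVP in the gas phase proved 4.7 kcal/mol too high.

Next I look at the geometry. The saddle point has a single imaginary frequency of 578i cm-1. I take the carbon-carbon bond now. The optimised structure has C8-C9 measuring 1.97 Å at the transition state. The forecast of 2.05 Å for C8-C9 proved 0.08 Å too long, which counts as a hit.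

I go to the oxygen end. The same structure has C6-O4 measuring 2.08 Å. The forecast of 2.40 Å for C6-O4 proved 0.32 Å too long.

I need a scale for those two distances. The product supplies it, with C8-C9 measuring 1.53 Å at the product end of the path and C6-O4 measuring 1.39 Å.

Now I ask how the electrons have moved. The bond orders are of Wiberg's kind, in the IAO basis and the charges are IAO charges, at B3LYP-D3(BJ)/def2-SVP. Partner A has given up 0.21 e of charge at the transition state, and partner B has taken up 0.21 e of charge at the transition state.

I check the old diene chain. The saddle point has a C7-C2 bond order of 1.41 at the transition state and a C2-C6 bond order of 1.48.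

How far have the new bonds come? C8-C9 has made 50% of its change in bond order. C6-O4 has made 33% of its change in bond order. On average the two forming bonds stand at 42% of their change in bond order. The pair shows a synchronicity of 0.79 at the transition state.

The blind forecast that the transition state would be central holds: the saddle point is central.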